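`CC(=O)OC[C:1](=[C:2]=[O:10])[C:7](C)=[O:3].C[C:9]#[CH:6]>>CC(=O)OC[c:1]1[c:2](=[O:10])[cH:6][c:9](C)[o:3][c:7]1C`

`CC(=O)OC[C:1](=[C:2]=[O:10])[C:7](C)=[O:3].CO[C:9]#[CH:6]>>CO[c:9]1[o:3][c:7](C)[c:1](COC(C)=O)[c:2](=[O:10])[cH:6]1`

As drawn, from left to right, either reaction is a [4+2] cycloaddition of an alpha-oxoketene with an alkyne to a 4H-pyran-4-one.

What stays the same in both reactions is the ketene partner, `CC(=O)OC[C:1](=[C:2]=[O:10])[C:7](C)=[O:3]`. Its carbon C1 bears three groups: an acetoxymethyl group, the ketene carbon C2, which is double-bonded to O10, and the acetyl carbon C7, which is double-bonded to O3 and carries a methyl group. The methyl member pairs this molecule with propyne, `C[C:9]#[CH:6]`, and the methoxy member pairs it with methoxyethyne, `CO[C:9]#[CH:6]`. In each alkyne, a triple bond joins C6, which carries a hydrogen, to C9.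

Two bonds form in both members, O3-C9 and C2-C6, and neither reaction breaks a bond as drawn. The remaining changes are changes of bond order: O3-C7 drops to a single bond, C1-C2 drops to a single bond, C7-C1 rises to a double bond, and the triple bond C9-C6 becomes a double bond.

The one group that is changed stands on C9: a methyl group in the methyl member, and a methoxy group, bound through its oxygen, in the methoxy member. C9 gains a bond in the reaction, so the changed group sits directly on a reacting atom.

The methyl member gives `CC(=O)OCc1c(C)oc(C)cc1=O` and the methoxy member gives `COc1cc(=O)c(COC(C)=O)c(C)o1`. Each product holds a six-membered ring with one oxygen in it, and a carbonyl group stands opposite that oxygen.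

The two barriers have one kind of zero: the separated molecules; which barrier is the lower is said only for gaps over 1.0 kcal/mol; the energies at both levels rest on the geometries optimised at B3LYP-D3(BJ)/def2-SVP; the kind of energy and the medium stay the same throughout: electronic energy, in the gas phase.

At M06-2X/def2-TZVP one finds a barrier of 25.7 kcal/mol for the methyl member and of 12.9 kcal/mol for the methoxy member; between the two lies a gap of 12.8 kcal/mol, the methoxy member being the lower.

The methyl member's barrier stands at 25.3 kcal/mol and the methoxy member's at 12.2 kcal/mol at ωB97M-V/def2-TZVP; the gap is 13.1 kcal/mol, and the lower barrier is the methoxy member's.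

Going from M06-2X/def2-TZVP to ωB97M-V/def2-TZVP, the barrier of the methyl member moves by -0.4 kcal/mol, that of the methoxy member by -0.7 kcal/mol: the gap (the methoxy member's barrier less the methyl member's) goes from -12.8 kcal/mol to -13.1 kcal/mol and so moves by 0.3 kcal/mol.

Across 333 counted pairs of 229 reactions in this class, the sizes of the moves have these medians: 0.9 kcal/mol for a barrier, 0.3 kcal/mol for a gap; for eight of ten gaps the move is 0.5 kcal/mol or less; where the gap is called at M06-2X/def2-TZVP, in 231 pairs, the order holds at ωB97M-V/def2-TZVP in 212, turns in none and is too close to call in 19; this pair is one of those counted.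

As for a further pair of this class, take the gap at M06-2X/def2-TZVP as the estimate of the gap at ωB97M-V/def2-TZVP, usually to within 0.5 kcal/mol; a single barrier is another matter: its median move, 0.9 kcal/mol, is at least twice the gap's, 0.3 kcal/mol; these numbers are on the change of level alone, not on how true either level is.

This pair's own move of the gap, 0.3 kcal/mol, lies within the 0.5 kcal/mol of eight in ten; and the order stands: the lower barrier is the methoxy member's at M06-2X/def2-TZVP and at ωB97M-V/def2-TZVP.

How often such an estimate holds was counted on some computed cases of the class; for further cases it may hold less often.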